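`[Pd+:6](<-[OH:5][B-:3]1([c:4]2ccc(cc2)F)OCCO1)([c:1]1c2ccc(N/C(=C3/C(=O)C=C(OC3=O)C)C)cc2nn1CC)<-[P:2](C)(C)c1ccccc1>>[Pd:6]([c:4]1ccc(cc1)F)(<-[OH:5][B:3]1OCCO1)([c:1]1c2ccc(cc2nn1CC)N/C(=C1/C(=O)C=C(C)OC1=O)C)<-[P:2](C)(C)c1ccccc1`

Begin at the methyl on the pyranone ring and walk towards the metal: a carbon-carbon double bond leaves that ring, its outer carbon holds a methyl and an amine nitrogen, and that nitrogen sits on the benzo ring of an indazole. The indazole has an ethyl on the ring nitrogen next to C1, and C1 is bonded to Pd6. The neural network potential OrbMol v2 gave energies and geometries alike. Pd6 also carries P2 and the hydroxyl oxygen O5. P2 belongs to dimethylphenylphosphine. O5 leads on to B3, which also holds the glycol ester ring and the para-fluorophenyl group through C4. C4 already touches Pd6 at the start, though the drawing shows no bond between the two. What happens here is a transmetalation from boron to palladium. C4 leaves B3 for Pd6. This is one step of the cycle, from a complex taken as formed.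

The forecaster read the metal as a square-planar cation and boron as a tetrahedral borate, which made the ipso carbon a good nucleophile and the metal a good electrophile. The start looked pre-organised, with little reorganisation needed. The forecaster pictured a ring closing through Pd6, O5, B3 and C4, with the aryl sliding across and tilting upright to the coordination plane while boron flattened towards a trigonal ester still attached through O5. Two costs stood out: the aryl had to enter opposite the strongly held phosphine, which weakened the new bond, and the small ring carried strain. The para fluorine withdrew a little from the ipso carbon, which seemed to add only a small penalty. In the gas phase, charge neutralisation within the ion pair favoured the transfer, and the step looked exergonic or roughly level. All this pointed to a moderate barrier and a fairly central, slightly early saddle.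

Now for the calculation. The potential was trained to reproduce ωB97M-V/def2-TZVPD results. Energies first. The measure is electronic energy in the gas phase, the zero the first minimum. The path crosses a saddle point 10.6 kcal/mol above the start. Only one starting conformer was followed. On the barrier the forecaster said 11.5 kcal/mol, which is 0.9 kcal/mol too high. End minus start comes to -0.2 kcal/mol, and the two count as level.

Geometry next. Pd6-C4 goes from 2.32 Å in the first minimum to 2.12 Å at the transition state and to 2.04 Å in the second minimum. The forecast of 2.27 Å for the forming bond at the saddle point was 0.15 Å too long. C4-B3 is 1.64 Å in the first minimum and 2.02 Å at the transition state. The guess for the breaking bond at the saddle point, 1.90 Å, lay 0.12 Å too short. Around Pd6, C4 faces P2 and O5 faces C1 at the transition state. The angle C1-Pd6-O5 reads 169° at the transition state, against 172° in the first minimum and 173° in the second minimum. In the first minimum the angle Pd6-C4-B3 is 85°, at the transition state 76°. In the first minimum the total of the angles between the oxygens at B3 is 328°, at the transition state 344°, in the second minimum 360°. At the transition state Pd6-C1 comes to 1.97 Å; it is 1.96 Å in the first minimum and 1.96 Å in the second minimum. Pd6-O5 is 2.10 Å in the first minimum and 2.15 Å at the transition state.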